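What do the drawn structures show? The reactant `FC(F)(F)/[CH:4]=[CH:7]\[CH2:8][O:9][CH:2]=[CH2:1]` is a single chain. A trifluoromethyl group sits on C4, and C4 is doubly bonded to C7. C7 carries the methylene C8, C8 is bound to O9, and O9 bears the vinyl group made of C2 and C1.

Which bonds must change to reach `FC(F)(F)[C@H:4]([CH2:1][CH:2]=[O:9])[CH:7]=[CH2:8]`? C1-C4 forms and O9-C8 breaks. C2-O9 rises to a double bond, and C8-C7 rises to a double bond. C1-C2 drops to a single bond, and C7-C4 drops to a single bond. The reacting atoms form a ring of six atoms at the transition state, and its shape is a boat.

What would one expect for the barrier from the structures alone? The forecaster reasoned that the trifluoromethyl group on C4 draws electron density from the carbon that receives the new bond, so that C1-C4 should be somewhat harder to make than in the unsubstituted ether. It also expected the boat shape to cost extra energy through eclipsing across the forming ring.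

And for the reaction energy? The forecaster expected a clear release of energy from trading a carbon-carbon pi bond and a carbon-oxygen single bond for a carbonyl group and a carbon-carbon single bond. It thought that the terminal vinyl group and the aldehyde are less stabilized than the groups given up, so that the release should be somewhat attenuated.

How are the energies counted? The convention: unless something else is named, an energy here is an electronic energy at ωB97M-V/def2-TZVP on geometries from B3LYP-D3(BJ)/def2-SVP in the gas phase, and a barrier is counted from the reactant at its lowest located minimum.

How high is the barrier? For this saddle point the calculation gives a barrier of 39.9 kcal/mol in electronic energy above the reactant at its lowest located minimum at ωB97M-V/def2-TZVP//B3LYP-D3(BJ)/def2-SVP in the gas phase. The blind forecast of 32.0 kcal/mol for the barrier in electronic energy above the reactant at its lowest located minimum at ωB97M-V/def2-TZVP//B3LYP-D3(BJ)/def2-SVP in the gas phase was 7.9 kcal/mol too low.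

Where does the product side lie? On the reaction energy, the blind forecast of -15.0 kcal/mol for the reaction energy in electronic energy between the separate, relaxed molecules of the two sides at ωB97M-V/def2-TZVP//B3LYP-D3(BJ)/def2-SVP in the gas phase was 4.4 kcal/mol too high.

Does the starting point of the count matter? The same saddle point also has a barrier of 39.9 kcal/mol in electronic energy above the minimum at the reactant end of the path at ωB97M-V/def2-TZVP//B3LYP-D3(BJ)/def2-SVP in the gas phase.

What do other levels give on the same geometries? Keeping the structures of the saddle point and of the minima on both sides as B3LYP-D3(BJ)/def2-SVP gave them, the barrier in electronic energy above the reactant at its lowest located minimum in the gas phase is 33.6 kcal/mol at B3LYP-D3(BJ)/def2-SVP, 34.6 kcal/mol at B3LYP/6-31G(d), 32.9 kcal/mol at B3LYP-D3(BJ)/def2-TZVP, 40.3 kcal/mol at ωB97X-D/def2-TZVP and 39.9 kcal/mol at ωB97M-V/def2-TZVP. Against the level of the geometry, going from B3LYP-D3(BJ)/def2-SVP to ωB97X-D/def2-TZVP//B3LYP-D3(BJ)/def2-SVP, in electronic energy in the gas phase, raises the barrier, counted from the reactant at its lowest located minimum, by 6.8 kcal/mol.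

What does a surrounding medium do to the barrier? For the polar medium, going from the gas phase to the SMD (solvation model based on density) continuum model of acetonitrile at B3LYP-D3(BJ)/def2-SVP, in electronic energy, moves the barrier, counted from the reactant at its lowest located minimum, by 0.3 kcal/mol, which counts as about the same. For the other medium, going from the gas phase to the SMD (solvation model based on density) continuum model of toluene at B3LYP-D3(BJ)/def2-SVP, in electronic energy, moves the barrier, counted from the reactant at its lowest located minimum, by 0.3 kcal/mol, which counts as about the same.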